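What could the forecaster see? It could see the drawn structures, the bond that forms, the level and the medium. It could see no number of the calculation.

The step runs `Cc1cc(O[Si](C)(C)C)c[c:1]([N:7]=[N+:3]=[N-:4])[n:9]1>>Cc1cc(O[Si](C)(C)C)c[c:1]2[n:7][n:3][n:4][n:9]12`. As drawn, from left to right, this step is an azide-tetrazole ring closure.

What can be read off the drawing? The azide group hangs on C1, next to the ring nitrogen N9. A methyl group stands on the other carbon beside N9, and the silyloxy group stands on the ring carbon opposite N9. N4 joins N9, so a new ring closes. In the product, a five-membered ring is fused to the six-membered ring.

How hard should the closure be? The forecaster reasoned that the lone pair on N9 would be the electron source. It argued that the methyl and silyloxy groups would push electron density into the ring and make that lone pair more nucleophilic. It expected the same donation to weaken the conjugation that would otherwise keep the azide reluctant. The forecaster assumed that a closure within one molecule would carry a small entropy cost. The forecaster guessed a figure for the barrier from these points.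

What should the saddle point look like? The forecaster expected N9-N4 to be partially formed there. It guessed a length between the open separation of the reactant and a normal nitrogen-nitrogen bond. It pictured the azide as already bent and the new ring as still unfinished. The forecaster concluded that the transition state would be central and would lie midway between reactant and product in geometry.

How high is the climb? Unless the sentence names something else, read every energy as free energy (harmonic, 1 atm) at M06-2X/def2-TZVP on geometries from B3LYP-D3(BJ)/def2-SVP in the gas phase and every barrier as measured from the minimum at the reactant end of the path. The calculation gives a 23.4 kcal/mol barrier above the minimum at the reactant end of the path, in free energy (harmonic, 1 atm) at M06-2X/def2-TZVP//B3LYP-D3(BJ)/def2-SVP in the gas phase. The blind forecast of 20.0 kcal/mol for the barrier in free energy (harmonic, 1 atm) above the minimum at the reactant end of the path at M06-2X/def2-TZVP//B3LYP-D3(BJ)/def2-SVP in the gas phase came out 3.4 kcal/mol too low.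

And the balance of the whole step? The closure comes with a reaction energy of -0.7 kcal/mol between the minima at the two ends of the path, in free energy (harmonic, 1 atm) at M06-2X/def2-TZVP//B3LYP-D3(BJ)/def2-SVP in the gas phase.

How many stages does the path have? The path has a single stage.

How close do the two joining atoms stand at the saddle point? The optimised structure has N9-N4 at 2.01 Å at the transition state. The forecast of 1.95 Å for N9-N4 came out 0.06 Å too short, which counts as a hit. The finished ring has N9-N4 at 1.36 Å at the product end of the path.

What happens to the electrons on the two joining atoms? By bond order is meant the Wiberg bond order in the IAO basis, by charge the IAO charge, at B3LYP-D3(BJ)/def2-SVP. The ring nitrogen carries -0.35 e on N9 at the reactant end of the path, set beside -0.22 e on N9 at the transition state. The azide end carries -0.14 e on N4 at the reactant end of the path, set beside -0.08 e on N4 at the transition state.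

How far has the bonding moved at the saddle point? The new bond shows a bond order of 0.42 for N9-N4, alongside a bond order of 1.15 for C1-N7 and a bond order of 2.10 for N3-N4. N9-N4 has covered 35% of the way to its product bond order. The blind forecast that the transition state would be central does not hold: the transition state is early.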